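Which bonds have to be made and broken when `CCc1cccc([C:6]#[N+:2][S-:1])c1.CO[CH:4]=[CH2:5]>>CCc1cccc([C:6]2=[N:2][S:1][CH2:5][C@@H:4]2OC)c1` is read from left to right, and what stands at each reacting atom?

As drawn, from left to right, this step is a 1,3-dipolar cycloaddition of a nitrile sulfide to an alkene.

The bonds to make are C6-C4 and S1-C5, and the drawing marks no bond that breaks outright. The nitrile sulfide, `CCc1cccc([C:6]#[N+:2][S-:1])c1`, is a chain of three atoms: C6 is triple-bonded to N2, which carries a formal positive charge, and N2 is bonded to S1, which carries a formal negative charge. C6 also bears a benzene ring with an ethyl group meta to it. The alkene, `[CH2:5]=[CH:4]OC`, is methyl vinyl ether: C4 carries the methoxy group and one hydrogen and is double-bonded to C5, a methylene end. In the product, `CCc1cccc([C:6]2=[N:2][S:1][CH2:5][C@@H:4]2OC)c1`, C6-N2 is drawn as a double bond, and C4-C5 drops to a single bond. The formal charges on N2 and S1 are gone from the drawing. C6, N2, S1, C5 and C4 make up a five-membered ring, in which N2 stands between C6 and S1 and forms no new bond of its own. C5 now lies between S1 and C4 and has two hydrogens. C4 is bonded to C6, C5, the methoxy oxygen and a hydrogen, and it is a stereocentre, drawn in one configuration.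

All barriers rest on electronic energies from B3LYP-D3(BJ)/def2-SVP; a barrier is counted from the separated molecules; nothing was optimised in a solvent model: the gas-phase geometries are kept, and the energy in such a model is computed on them as they are.

For this step a barrier of 8.3 kcal/mol in the gas phase stands beside one of 10.1 kcal/mol in a conductor-like polarizable continuum model of toluene, a shift of +1.8 kcal/mol with the change of medium.

Across the 570 steps counted in this class, the barrier shifts by a median of +1.4 kcal/mol, in eight of ten steps by +0.9 kcal/mol to +2.3 kcal/mol; this step belongs to those counted and lies within that span.

Turning to a further step of this class, add 1.4 kcal/mol to its barrier in the gas phase to estimate the one in the conductor-like model of toluene; the margin that goes with the estimate is 0.9 kcal/mol, the farthest that the span runs from its median; the margin takes up the spread of the shift: how near a continuum model comes to a real solvent is another matter; at 0.9 kcal/mol the margin is over half of the median's 1.4 kcal/mol: the rule says which way the barrier shifts rather than how far.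

With this step's own numbers the rule reads 8.3 kcal/mol plus 1.4 kcal/mol, or 9.7 kcal/mol, beside 10.1 kcal/mol computed in the conductor-like model of toluene, a distance of 0.4 kcal/mol, inside the margin; the barrier in the gas phase, left as it is, lies 1.8 kcal/mol from the value computed in the conductor-like model of toluene.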